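`N#[C:5][O:3]C[C:9](O)=[O:4]`

A ring of four atoms, C9, O3, C5 and O4, holds the bond changes at the saddle point of this step: `N#[C:5][O:3]C[C:9](O)=[O:4]>>N#[C:5][O:4][C:9]1(O)C[O:3]1`. Two carbon-oxygen bonds form, a carbon-oxygen bond breaks and a carbon-oxygen double bond becomes a single bond: this pattern the step shares with the other members of its class, steps that start from one molecule, all from two public data sets, all recomputed at one level. The class takes in which changing bonds share an atom and leaves out all else in a structure; in size the members go up to 10 non-hydrogen atoms. The reactant, `N#[C:5][O:3]C[C:9](=[O:4])O`, is cyanatoacetic acid, and it carries no formal charge. Its carboxylic acid carbon, C9, bears a hydroxyl group, a methylene carbon and O4, which is doubly bonded to C9 and has no other partner. The methylene carbon bears O3, and O3 is singly bonded to C5, the carbon of the cyano group, which has a triple bond to nitrogen. Along the chain, only the methylene carbon separates O3 from C9, and four bonds separate O4 from C5. In the step, C9-O3 forms and O3-C5 breaks. C5-O4 forms, and C9-O4 drops to a single bond. The product, `N#[C:5][O:4][C:9]1(O)C[O:3]1`, has a new ring of three atoms: C9, O3 and the methylene carbon. C9 now has four single bonds, to the hydroxyl oxygen, the methylene carbon, O3 and O4, and the cyano group stands on O4.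

B3LYP-D3(BJ)/def2-SVP, gas phase, for energies, geometries and harmonic frequencies alike; in this class one molecule passes through the saddle point, and both barriers count from the minimum at the reactant end of the path. Zero-point energy is what a molecule's vibrations keep at absolute zero; a barrier takes in its change from starting point to saddle point. A correction of -1.3 kcal/mol leads from this step's barrier of 79.1 kcal/mol in electronic energy to 77.8 kcal/mol with zero-point energy. 65 of this class's steps give a median correction of -1.8 kcal/mol; their middle four fifths span -3.2 kcal/mol to -1.1 kcal/mol; the step told here lies inside that range. On a further step of the class take 1.8 kcal/mol off the electronic barrier and keep a margin of 1.4 kcal/mol: that held in at least four of five counted steps. What the median correction gives here, 77.3 kcal/mol, misses the computed 77.8 kcal/mol by 0.5 kcal/mol: inside the margin.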